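How far along its path does the saddle point of this step lie, how does that go with the reaction energy, and does the step go with its class?

At the reactant end of the path, before any bond has started to change, two intact molecules lie side by side. The step as drawn is `C[S@@:7](=O)CC#N.Clc1ccc([C:6](=[O:5])[O:4][OH:9])cc1>>C[S@@:7](=O)(CC#N)=[O:9].Clc1ccc([C:6]([OH:5])=[O:4])cc1`. The step drawn here, read from left to right, is an oxidation of a sulfoxide to a sulfone by a peracid.

The sulfoxide is `C[S@@:7](=O)CC#N`. Its sulfur, S7, is bonded to three groups: a methyl group, an oxygen drawn with a double bond, and a methylene carbon. That methylene carbon sits next to S7 and bears the cyano group. The sulfur is drawn with a defined configuration.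

The peracid is `[O:5]=[C:6]([O:4][OH:9])c1ccc(Cl)cc1`. Its reacting atoms form a chain. The carbonyl carbon C6 carries the carbonyl oxygen O5 and is singly bonded to O4. O4 is joined to O9 in the peroxide link, and O9 carries the hydrogen H9. C6 also stands on a benzene ring, and that ring bears a chlorine at the para position, opposite C6.

Now the changes, read from the drawing. Two bonds form and two break. S7-O9 forms, and O9-O4 breaks, which takes O9 from the peracid over to the sulfur. O9-H9 breaks as well, and H9-O5 forms, which hands the hydrogen to the carbonyl oxygen of the same peracid. C6-O5 drops to a single bond, and O4-C6 rises to a double bond. The two oxygens on C6 thereby exchange their roles: O5 ends as the hydroxyl oxygen and O4 as the carbonyl oxygen.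

The products follow from these changes. One is the sulfone `C[S:7](=O)(=[O:9])CC#N`, in which S7 bears the methyl group, the methylene carbon with its cyano group, the oxygen it started with, and O9. The other is the carboxylic acid `[O:4]=[C:6]([OH:5])c1ccc(Cl)cc1`, in which C6 still stands on the chlorinated ring.

Energies are electronic, at B3LYP-D3(BJ)/def2-SVP in the gas phase, counted from the complex of the two partners; how far a bond has come means the share made of its change in Wiberg bond order between the path's two ends. This step's barrier is 15.6 kcal/mol and its reaction energy -64.9 kcal/mol. The saddle point has S7-O9 at 2.06 Å (bond order 0.38), H9-O5 at 1.60 Å (bond order 0.17), O9-H9 at 1.02 Å (bond order 0.69) and O9-O4 at 1.82 Å (bond order 0.49). 27%: so far, on the mean, the four forming and breaking bonds have come at the saddle point; over 47 steps of the class, computed alike, the median is 24%, and the middle eight tenths run from 21% to 26%: this step lies at the upper edge of that span, within a point of its end. Halved at the median of their reaction energies, -64.1 kcal/mol, these steps show a median of 23% at the saddle points of the more downhill half and of 25% in the other half: 2 points apart, the more downhill half the less far along, but step by step the tie is weak (a correlation of +0.46 between reaction energy and progress; under +0.50): in this class the two halves do not part clearly; this step is of the more downhill half. Beside two other classes computed alike, from the most downhill on, each with its median reaction energy and the median of how far the bonds have come at its saddle points: this step's class, 47 steps: -64.1 kcal/mol, 24%; a transfer of two hydrogens from an amine borane to an imine, 82 steps: -20.6 kcal/mol, 38%; a 1,3-dipolar cycloaddition of nitrous oxide to an alkene, 79 steps: +0.9 kcal/mol, 42%. In this step's class the bonds have come within 3 points of the class's median in eight of ten or more of the steps: so much to allow for on a next step of the class. Oxidised sulfur needs a larger basis than def2-SVP. On the same geometries the more reliable ωB97M-V/def2-TZVP gives this step a reaction energy of -78.9 kcal/mol. At ωB97M-V/def2-TZVP the median reaction energy for this step's class would be about -78 kcal/mol in place of -64.1 kcal/mol. At ωB97M-V/def2-TZVP the median reaction energy for the 1,3-dipolar cycloaddition of nitrous oxide to an alkene would be about -5 kcal/mol in place of +0.9 kcal/mol, so over half of the steps counted for it are downhill, not uphill.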